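A: Which bonds change in this step? `[Au+:2]<-1(<-[C:1](c2c([NH2:4])nc(S[C@@H](C)c3ccccc3)nc2Cc2ccccc2)#[C:5]1C)<-[P:3](C1CCCCC1)(C1CCCCC1)C1CCCCC1>>[Au:2](<-[P:3](C1CCCCC1)(C1CCCCC1)C1CCCCC1)[C:1]1c2c([NH2+:4][C:5]=1C)nc(S[C@H](c1ccccc1)C)nc2Cc1ccccc1`

B: By the drawing, C5-N4 forms while Au2-C5 breaks. The drawing holds a pyrimidine ring with the alkyne C1-C5 on one ring carbon and the amino nitrogen N4 on the neighbouring ring carbon. A methyl group sits on C5, while a benzyl group and a sulfur carrying a phenylethyl group sit at other ring positions. Behind both energies and geometries stands OrbMol v2, a neural network potential.

A: What sits on the metal?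

B: The ligands on Au2 at the start include tricyclohexylphosphine. The alkyne C1-C5 is the other ligand, held side-on by Au2.

A: And in the end drawing?

B: There Au2 is bonded to C1 and P3. A new ring of C1, C5, N4 and two pyrimidine carbons is fused to the pyrimidine, N4 carries the positive charge and two hydrogens, and C5 keeps its methyl group. What happens here is the attack of an ortho heteroatom on an aryl alkyne bound to gold.

A: What happens to the alkyne C1-C5 along the way?

B: C1-C5 is 1.23 Å before the step, 1.26 Å in the transition state and 1.34 Å after the step.

A: How does Au2 leave its side-on hold?

B: Au2-C1 passes from 2.37 Å before the step to 2.12 Å in the transition state and to 2.08 Å after the step. At the saddle point Au2-C5 measures 2.72 Å; it is 2.25 Å before the step and 3.04 Å after the step.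

A: What does the angle at C1 do?

B: The angle Au2-C1-C5 is 69° before the step, 104° at the saddle point and 125° after the step.

A: And the angle at the metal?

B: The angle P3-Au2-C1 passes from 175° in the transition structure to 174° after the step.

A: How far apart are C5 and N4 in the transition state?

B: C5-N4 passes from 2.20 Å in the transition structure to 1.52 Å after the step.

A: What about the energies?

B: OrbMol v2 was fitted to ωB97M-V/def2-TZVPD; a small network taught at this level on like steps corrected its electronic energies. The complex bears a single positive charge in all, with no counterion. Gas-phase electronic energy is meant, measured from the first minimum. The step carries a 21.9 kcal/mol barrier. The path began from one starting conformer. The end lies 3.0 kcal/mol above the start.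

A: What barrier stands behind the end?

B: The profile also holds a return barrier of 18.9 kcal/mol. The electronic energies hold no zero-point energy. The remaining steps of the cycle were not computed.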